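`N#Cc1cccc([N:6]=[N+:5]=[N-:8])c1.CN(C)[CH:9]=[CH2:2]`

The ring in which the bonds of this step change has five atoms: N6, N5 and N8 of the azide group, and C9 and C2 of the alkene. The reaction as drawn is `N#Cc1cccc([N:6]=[N+:5]=[N-:8])c1.CN(C)[CH:9]=[CH2:2]>>CN(C)[C@@H:9]1[N:8]=[N:5][N:6](c2cccc(C#N)c2)[CH2:2]1`. The step drawn here, read from left to right, is a 1,3-dipolar cycloaddition of an azide to an alkene.

In the azide, N6 carries the benzene ring, N5 stands in the middle of the three-nitrogen chain and N8 is its terminal atom. The cyano group sits on the benzene ring, meta to the azide group. In the alkene, C9 carries the dimethylamino group and C2 is the methylene end. Two bonds form, N6-C2 and N8-C9, and they join the two ends of the nitrogen chain to the two alkene carbons. C2-C9 drops to a single bond, and so does N6-N5. N5-N8 is drawn as a double bond on both sides of the arrow, while the formal charges on N5 and N8 are gone from the drawn product. Walking round the product ring, one passes N6, N5, N8, C9 and C2, and then returns to N6. The benzene ring stays on N6, and the dimethylamino group stays on C9.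

Throughout, the level is B3LYP-D3(BJ)/def2-SVP in the gas phase, the energies are given in electronic energy and a barrier is counted from the complex of the two partners, unless something else is named. For the bonds, by bond order is meant the Wiberg bond order in the IAO basis, by charge the IAO charge. This discussion stays with what the calculated path shows: the place of the transition state, its height and the progress of the forming bonds there. The path has a single stage.

Where on this path does the transition state lie? The transition state comes at 44% of the stretch of the path in which the bonds change. How high does it stand? The calculation finds a barrier of 22.4 kcal/mol at B3LYP-D3(BJ)/def2-SVP in the gas phase, in electronic energy, above the complex of the two partners. Beside it stands a barrier of 27.9 kcal/mol at ωB97M-V/def2-TZVP//B3LYP-D3(BJ)/def2-SVP in the gas phase, in electronic energy, above the complex of the two partners. How far have the two forming bonds come at the transition state? At the transition state the two forming bonds stand, on average, at 36% of their change in bond order; under 40% counts as early and over 60% as late, so it is early; the per cent of the stretch measures something else, the place on the way.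

The atoms to watch along the path are N6 and C2 on one side of the ring and N8 and C9 on the other: the point at 50% of the stretch of the path in which the bonds change has an electronic energy at B3LYP-D3(BJ)/def2-SVP in the gas phase of 22.0 kcal/mol above the complex of the two partners, with 2.00 Å for N6-C2 (bond order 0.46), 2.17 Å for N8-C9 (0.38). Then, for N6-C2 and N8-C9, the point at 96% of that stretch has an energy of -8.3 kcal/mol, with 1.52 Å for N6-C2 (bond order 0.94), 1.66 Å for N8-C9 (0.84). The point at 96% of that stretch is not the path's end: its energy stands 10.4 kcal/mol above the minimum at the product end of the path. The computed step has a reaction energy of -18.7 kcal/mol at B3LYP-D3(BJ)/def2-SVP in the gas phase, in electronic energy, between the minima at the two ends of the path.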